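In `c1c2CCN(C[C:8]#[CH:9])[C@@H](c2ccc1)CC.[N-:2]=[N+:7]=[N:5]C1CCCCC1>>C1C([n:5]2[cH:9][c:8](CN3[C@H](CC)c4ccccc4CC3)[n:2][n:7]2)CCCC1`, the bonds to be made are C9-N5 and C8-N2, and none is drawn as breaking. As drawn, the step is a cycloaddition of an azide to a terminal alkyne that gives the 1,4-triazole.

The reacting atoms are easily placed. C8 and C9 share the triple bond of the substrate. C9 is the terminal carbon and carries a hydrogen, while C8 carries a methylene group joined to the ring nitrogen, whose neighbouring ring carbon bears an ethyl group. N5, N7 and N2 form the chain of the cyclohexyl azide: N5 carries the cyclohexyl ring, N7 is drawn with a positive formal charge, and the terminal N2 with a negative one. In the product these five atoms make up the triazole ring, with the hydrogen on C9 and the cyclohexyl ring on N5.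

Several questions are open. How long are the two new bonds at the transition state, and does one of them stand closer than the other to its length in the product? What are the bond orders there, including those of C9-C8, N5-N7 and N7-N2? Which partner gives up charge? How high is the barrier? Both geometries and energies were computed with OrbMol v2, a neural network potential. The potential approximates ωB97M-V/def2-TZVPD. Geometries and energies both include a correction from a small network taught on related steps at the potential's target DFT level.

In the optimised saddle-point structure, C9-N5 at the saddle, 2.14 Å, and C8-N2, 2.16 Å, are about the same. Against these stand a C9-N5 distance of 1.35 Å at the product end of the path and a C8-N2 distance of 1.36 Å at the path's product end.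

In what comes next, charges and Wiberg bond orders were taken from GFN2-xTB. The transition state has a C9-N5 bond order of 0.26 at the saddle and a C8-N2 bond order of 0.27. Among the neighbouring bonds, the same structure has a C9-C8 bond order of 2.58, an N5-N7 bond order of 1.47 and an N7-N2 bond order of 2.07.

Turning to the two partners, the substrate has given up electron density at the transition state, and the cyclohexyl azide has taken up electron density at the saddle point.

The energies remain.

Throughout, the measure is gas-phase electronic energy, from the isolated molecules.

The computation returns an 18.5 kcal/mol barrier. For the step as a whole, the computed figure is a reaction energy of -76.4 kcal/mol, between the separate, relaxed molecules of both sides. The barrier rests on one starting conformer.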